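I start with the drawing: `CC(=O)[C:8]([C:4](C)=[O:6])=[C:1]=[O:7].C[C:10](C(F)(F)F)=[O:2]>>CC(=O)[C:8]1=[C:4](C)[O:6][C@:10](C)(C(F)(F)F)[O:2][C:1]1=[O:7]`. I look at what sits on each reacting atom. C8 carries an acetyl group and is double-bonded to C1, the ketene carbon that bears O7. C4 is joined to C8 and carries a methyl group and the carbonyl oxygen O6. In the partner, C10 carries a methyl group and a trifluoromethyl group, and O2 is its carbonyl oxygen.

Now the bonds. O6-C10 forms. C1-O2 forms. C10-O2 drops to a single bond, and so does O6-C4. C8-C1 drops to a single bond too. C4-C8 rises to a double bond. I trace the ring of the product: C1, O2, C10, O6, C4, C8, and back to C1. That makes six atoms. In the product C1 still carries O7 as a carbonyl.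

As drawn, from left to right, this step is a [4+2] cycloaddition of an alpha-oxoketene with a carbonyl compound to a 1,3-dioxin-4-one.

From these structures the forecaster reasoned that C1 would be the most electrophilic site. It expected O2 to be the best nucleophile on offer, which is probably mistaken: the trifluoromethyl group makes O2 a poor nucleophile, likely weaker than O6. It concluded that C1-O2 should change before O6-C10. The forecaster thought the trifluoromethyl group would make C10 unusually electrophilic. That should keep the path in one stage. The forecaster pictured one bond partly formed and the other still long. That should place the transition state centrally on the path. The forecaster argued that the activated ketone would ease the demand on the second bond, and that the barrier should stay moderate.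

I leave the structures now and go to the calculation. Unless something else is named, an energy here is an electronic energy at B3LYP-D3(BJ)/def2-SVP in the gas phase, and a barrier is counted from the complex of the two partners. Bond orders are Wiberg bond orders in the IAO basis.

I take O6-C10 and C1-O2 and follow them along the path: at 3% of the stretch of the path in which the bonds change the electronic energy at B3LYP-D3(BJ)/def2-SVP in the gas phase is 4.9 kcal/mol above the complex of the two partners, with O6-C10 at 2.34 Å (bond order 0.07), C1-O2 at 2.45 Å (0.05).

Where does the transition state lie? The transition state lies at 42% of the stretch of the path in which the bonds change. The blind forecast that the transition state would be central does not hold: judged by how far the bond changes have come, the transition state is early.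

How high is the top? The climb comes out as a 7.6 kcal/mol barrier in electronic energy above the complex of the two partners at B3LYP-D3(BJ)/def2-SVP in the gas phase. Beside it stands an 11.6 kcal/mol barrier in electronic energy above the complex of the two partners at ωB97M-V/def2-TZVP//B3LYP-D3(BJ)/def2-SVP in the gas phase. Turning to the height: the blind forecast of 13.0 kcal/mol for the barrier in electronic energy above the complex of the two partners at B3LYP-D3(BJ)/def2-SVP in the gas phase came out 5.4 kcal/mol too high.

Do O6-C10 and C1-O2 change one after the other, or together? The blind forecast that C1-O2 would change before O6-C10 along the path does not hold: along the path O6-C10 and C1-O2 change together. At the transition state, O6-C10 and C1-O2 are about equally far along. I commit to that and check each bond on its own. O6-C10 is half changed at 63% of the stretch of the path in which the bonds change, and C1-O2 is half changed at 64% of that stretch.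

As for the shape of the path, the blind forecast that the path would run in one stage holds: the path runs in one stage.

I go back to O6-C10 and C1-O2 once more: at 76% of the stretch of the path in which the bonds change the electronic energy at B3LYP-D3(BJ)/def2-SVP in the gas phase is 2.9 kcal/mol below the complex of the two partners, with O6-C10 at 1.68 Å (bond order 0.65), C1-O2 at 1.65 Å (0.65).

The point at 76% of that stretch is not the path's end: its energy stands 19.4 kcal/mol above the minimum at the product end of the path.

The whole step comes to a reaction energy of -22.3 kcal/mol in electronic energy between the minima at the two ends of the path at B3LYP-D3(BJ)/def2-SVP in the gas phase.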